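`C/[CH:2]=[CH:8]/[CH:3]=[CH:5]/N`

What has to be made and broken at C5-C2, C5-C3, C3-C8 and C8-C2 in `C/[CH:2]=[CH:8]/[CH:3]=[CH:5]/N>>C[C@H:2]1[CH:8]=[CH:3][C@@H:5]1N`?

This step is classed by the bonds that change in it: a carbon-carbon bond forms, a carbon-carbon single bond becomes a double bond and two carbon-carbon double bonds become single bonds; the other members are steps that start from one molecule, taken from a public data set and computed anew, that share this pattern. Of a structure only the changing bonds, and which of them have an atom in common, decide on membership; 10 non-hydrogen atoms is the largest member's size.

C5-C2 forms, joining the two ends of a stretch of four carbon atoms. C8-C2 drops to a single bond, C5-C3 drops to a single bond, and C3-C8 rises to a double bond. All four bonds lie within one molecule, and one molecule is what comes out. The reactant, `C/[CH:2]=[CH:8]/[CH:3]=[CH:5]/N`, is an open chain of five carbon atoms with a nitrogen at one end. It is a conjugated diene: C2 and C8 share one double bond, C3 and C5 share the other, and a single bond joins C8 to C3, with both double bonds drawn trans. C2 carries a methyl group and one hydrogen, C5 carries an amino group and one hydrogen, and C8 and C3 carry one hydrogen each. No atom in either structure has a formal charge. What is new in the product, `C[C@H:2]1[CH:8]=[CH:3][C@@H:5]1N`, is a four-membered carbon ring, a cyclobutene. C2 now bears the methyl group, one hydrogen and two ring bonds, C5 bears the amino group, one hydrogen and two ring bonds, and both are drawn as stereocentres.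

Gas phase, electronic energies, barriers from the minimum at the reactant end of the path; the geometries come from B3LYP-D3(BJ)/def2-SVP. This step's barrier reads 38.5 kcal/mol at M06-2X/def2-TZVP and 37.2 kcal/mol at ωB97M-V/def2-TZVP, a move by -1.3 kcal/mol. Eight of ten of the 388 steps of its class computed alike show a move between -1.9 kcal/mol and -1.1 kcal/mol, with a median of -1.5 kcal/mol: this step lies inside that span. The barrier at ωB97M-V/def2-TZVP of a next step computed alike is estimated by its barrier at M06-2X/def2-TZVP with the class's median added, give or take 0.4 kcal/mol: of the steps counted, eight of ten or more bear that out. Left as it stands, this step's 38.5 kcal/mol at M06-2X/def2-TZVP lies 1.3 kcal/mol from its barrier at ωB97M-V/def2-TZVP; the class's median added gives a sum of 37.0 kcal/mol, 0.2 kcal/mol away: within the allowance. This step is itself among the 388 steps counted.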